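`C[n:3]1[n:1][n:5][c:8](-c2ccc(C3CCC3)o2)[n:6]1`

Which bonds have to be made and broken here, and what becomes of C8-N5 and N3-N1? Read the reaction: `C[n:3]1[n:1][n:5][c:8](-c2ccc(C3CCC3)o2)[n:6]1>>C[N-:3][N+:6]#[C:8]c1ccc(C2CCC2)o1.[N:1]#[N:5]`. On the left stands one molecule, `Cn1nnc(-c2ccc(C3CCC3)o2)n1`; on the right stand two, `C[N-][N+]#Cc1ccc(C2CCC2)o1` and `N#N`. The step drawn here, read from left to right, is a loss of dinitrogen from a 2,5-disubstituted tetrazole to a nitrile imine.

So what has to go? Two bonds break, C8-N5 and N3-N1, and no bond forms between atoms that start out unbonded. Now walk round the five-membered ring of the reactant, and you will have the atoms straight. Start at N3. It is joined to N1 and to N6, and it carries the methyl group. N1 is joined to N5, N5 to C8, C8 to N6, and N6 back to N3, which completes the walk. Four nitrogens and one carbon make up this ring.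

What do you get when you cut those two bonds? The ring falls into two pieces. N1 and N5 leave as dinitrogen, with a triple bond between them. The other piece is an open chain: the methyl group on N3, N3 on N6, N6 on C8. As drawn, C8-N6 rises to a triple bond. N3 bears a formal negative charge and N6 a formal positive one.

What sits at the reacting atoms? On N3 you have the methyl group, and it stays on that atom from left to right. On C8 you have a furan ring, attached through the carbon next to the furan oxygen, and that link stays too. The other carbon next to the same oxygen carries a cyclobutyl group, a ring of four carbons attached through one of them. N1, N5 and N6 carry no substituent at all. Does any hydrogen move? No: every hydrogen stays on its carbon, and the furan ring and the cyclobutyl group appear unchanged on the right. In the nitrile imine, then, C8 links the furan ring to N6, and N3 with its methyl group stands at the other end of the chain.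

A bond's progress is the share made of its change in Wiberg bond order from end to end of the path; the energies, electronic, in the gas phase, at B3LYP-D3(BJ)/def2-SVP, count from the minimum at the reactant end of the path. This step's barrier is 43.3 kcal/mol and its reaction energy +21.2 kcal/mol. The saddle point has C8-N5 at 1.81 Å (bond order 0.53) and N3-N1 at 2.09 Å (bond order 0.37). On the mean the two breaking bonds have come 66% of their way at the saddle point; the 278 steps of its class computed alike show a median of 68%, eight of ten between 67% and 71%: this step lies at the lower edge of that span, within a point of its end. Of these steps the half with a reaction energy of +19.6 kcal/mol or under has its saddle points at a median of 68%, the other half at 68%: within a point of each other: in this class the two halves do not part; this step is of the more uphill half. Three classes computed alike, in the order of their median reaction energies, each with that median and with the median of how far the bonds have come at its saddle points: a retro-Diels-Alder loss of carbon dioxide from the bicyclic adduct of a 2-pyrone and an alkyne, 247 steps: -53.1 kcal/mol, 39%; a 1,3-dipolar cycloaddition of a nitrile sulfide to a carbonyl group, 60 steps: -23.5 kcal/mol, 32%; this step's class, 278 steps: +19.6 kcal/mol, 68%. Within 3 points of the median of this step's class: there lie eight of ten or more of its steps, and so much a next step of the class has to allow for. At the more reliable ωB97M-V/def2-TZVP the median reaction energy for the 1,3-dipolar cycloaddition of a nitrile sulfide to a carbonyl group would be about -36 kcal/mol in place of -23.5 kcal/mol.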